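Take this reaction as drawn: `CCOC(=O)[C:7]1=[CH:8][CH2:9][S:2][CH:4]=[CH:6]1>>CCOC(=O)/[C:7]([CH:8]=[CH2:9])=[CH:6]/[CH:4]=[S:2]`. What sits at the atoms that react? On the left you have a ring of six atoms, with S2 between C4 and the methylene carbon C9; the ethyl ester group sits on C7, two bonds from C9, and C4, C6 and C8 each carry one hydrogen. The step drawn here, read from left to right, is a six-electron ring opening of a 2H-thiopyran, in which the bond from sulfur to the saturated ring carbon breaks, to an open-chain thiocarbonyl compound with a cis middle double bond. Which labelled bond breaks? That is S2-C9. Where are the double bonds of the ring? You find them between C7 and C8 and between C4 and C6. C8-C7 drops to a single bond, and C6-C4 drops to a single bond. What is new in the open chain on the right? S2-C4 rises to a double bond, and S2 now ends the chain, bound to C4 alone. C9-C8 rises to a double bond, which makes C9 a methylene end. C7-C6 rises to a double bond, and C7 now bears the ester group and the vinyl group. On geometries from B3LYP-D3(BJ)/def2-SVP throughout: electronic energies in the gas phase, with barriers from the reactant at its lowest located minimum. At M06-2X/def2-TZVP this step's barrier is 32.2 kcal/mol, at ωB97M-V/def2-TZVP 33.3 kcal/mol: a move by +1.1 kcal/mol. The 290 steps of its class computed alike show +1.2 kcal/mol in the median for that change, eight of ten between +0.8 kcal/mol and +1.4 kcal/mol: this step lies inside that span. For a next step of this class computed alike, add the class's median to its barrier at M06-2X/def2-TZVP and allow 0.4 kcal/mol either way for the barrier at ωB97M-V/def2-TZVP: no fewer than eight of ten counted steps lay within the allowance. Left as it stands, this step's 32.2 kcal/mol at M06-2X/def2-TZVP lies 1.1 kcal/mol from its barrier at ωB97M-V/def2-TZVP; adding the median gives 33.4 kcal/mol and leaves 0.1 kcal/mol: within the allowance. This step is itself among the 290 steps counted.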